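`c1cc([C:5]([CH:6]=[C:8]=[O:4])=[O:3])ccn1.[CH:1]#[CH:10]>>c1cc(-[c:5]2[cH:6][c:8](=[O:4])[cH:10][cH:1][o:3]2)ccn1`

`CC(=O)OC[C:5](=[O:3])[CH:6]=[C:8]=[O:4].[CH:1]#[CH:10]>>CC(=O)OC[c:5]1[o:3][cH:1][cH:10][c:8](=[O:4])[cH:6]1`

The two reactions shown share their class: either one, taken from left to right as drawn, is a [4+2] cycloaddition of an alpha-oxoketene with an alkyne to a 4H-pyran-4-one.

Both reactions have the same alkyne on the left-hand side, with its triple bond between C1 and C10. Beside it stands an alpha-oxoketene, whose chain runs from the carbonyl oxygen O3 through C5 and C6 to the ketene carbon C8, which carries O4. The right-hand side of each reaction is a single molecule. Its new ring has six members, one of them oxygen. The right-hand side has two bonds that the left-hand side lacks: O3-C1 forms and C8-C10 forms, so O3, C5, C6, C8, C10 and C1 make up the ring. What is gone are multiple bonds: O3-C5 drops to a single bond, C6-C8 drops to a single bond, and C1-C10 drops from a triple to a double bond, while C5-C6 rises to a double bond.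

One group is changed, the group on C5. In the 4-pyridyl member, C5 carries a pyridine ring through the ring carbon para to the nitrogen. In the acetoxymethyl member, C5 carries a methylene carbon bearing the acetoxy oxygen. On each side the group sits directly on C5, an atom whose bonds change; the pyridine nitrogen and the acetoxy oxygen lie further off.

A difference of 1.0 kcal/mol or less is too close to call; above that, the lower reaction energy is the more negative or less positive one; reactants and products keep their gas-phase structures, and the solvent model is applied to these in a single-point calculation; neither the kind of energy nor the level changes: each number is an electronic reaction energy at B3LYP-D3(BJ)/def2-SVP; for both members the reaction energy is taken between the separate, relaxed molecules of the two sides, right-hand side less left-hand side.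

In the gas phase the 4-pyridyl member shows a reaction energy of -64.9 kcal/mol, the acetoxymethyl member one of -61.4 kcal/mol: the 4-pyridyl member is lower in reaction energy by 3.5 kcal/mol.

For the reaction energy in a conductor-like polarizable continuum model of toluene the calculation returns -64.3 kcal/mol for the 4-pyridyl member and -61.1 kcal/mol for the acetoxymethyl member: the 4-pyridyl member is lower in reaction energy by 3.2 kcal/mol.

The acetoxymethyl member's reaction energy less the 4-pyridyl member's equals the energy of an exchange on paper, in which the acetoxymethyl member's reaction runs forwards and the 4-pyridyl member's backwards.

As the medium changes, the 4-pyridyl member's reaction energy shifts by +0.6 kcal/mol, the acetoxymethyl member's by +0.3 kcal/mol; the difference was +3.5 kcal/mol and becomes +3.2 kcal/mol: a change of 0.3 kcal/mol.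

From 229 reactions of this class 333 pairs were formed and counted: a reaction energy shifts by 0.6 kcal/mol in the median, a difference by 0.2 kcal/mol (sizes only); eight in ten differences change by 0.5 kcal/mol at most; a lower member is named in the gas phase in 217 pairs; in the conductor-like model of toluene that member stays lower in 207, gives way in none, and the call is too close in 10; this pair is part of that count.

For a pair of the class that was not counted, carry the difference in the gas phase over unchanged; eight times out of ten the difference in the conductor-like model of toluene lies within 0.5 kcal/mol of that; of the 217 ranked pairs the ranking survives in 207; one reaction energy alone shifts by 0.6 kcal/mol in the median, at least double the 0.2 kcal/mol of a difference; whether the continuum model is right in itself, these counts do not say.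

Held against that rule, this pair's difference changes by 0.3 kcal/mol, within the rule's 0.5 kcal/mol; the ranking is the same both times: the 4-pyridyl member lies lower in the gas phase and in the conductor-like model of toluene.

How often such an estimate holds was counted on some computed cases of the class; for further cases it may hold less often.

The gas-phase reaction energies are better taken from ωB97M-V/def2-TZVP, which on the same geometries gives -57.5 kcal/mol for the 4-pyridyl member and -56.4 kcal/mol for the acetoxymethyl member. In toluene, by the same solvent shifts as above, they become -56.9 kcal/mol for the 4-pyridyl member and -56.1 kcal/mol for the acetoxymethyl member, so there the two reaction energies are too close to rank.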